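How high is the barrier for the motion we are after on this board today, and what does the molecule look like once it is over the top? We start with the drawing.

`c1c(CNC(c2cc(c[c:8](c2)[C@@H:4]2[C@@H:1]([CH2:5][CH2:7][NH:6][CH2:9]2)[CH2:2]C(C)C)C)=O)c(ccc1Cl)-n1nnnc1`

We trace the saturated ring first: C4-C9-N6-C7-C5-C1, closing back from C1 to C4. N6 is a secondary amine nitrogen and carries H6. C4 carries an aromatic ring through C8, and that ring bears a methyl group and an amide. The amide nitrogen leads through a methylene to another aromatic ring, which holds a chlorine and a tetrazole. C1, the ring neighbour of C4, carries C2, the methylene of an isobutyl group. The drawing marks the configuration at both C4 and C1, and neither centre changes during the motion.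

The motion is a piperidine ring leaving its chair.

The atoms we follow are the ring atoms, while the aromatic arm on C4 and the isobutyl arm on C1 ride along with them.

Both geometries and energies come from a neural network potential named OrbMol v2.

The drawing leaves several questions open, and we put them on the board. Which way do C8, H6 and C2 point in the chair we start from? Does an axial group on that chair tell us it is the lower of the ring's chairs? What shape does the ring reach? What does N6 do along the way, and how deep does the ring pucker?

The chair is the one in which C8 on C4 is equatorial, H6 on N6 is axial and C2 on C1 is axial. A chair with an axial group need not be the lower of the ring's two chairs. The ring begins as a chair and finishes as a twist-boat. The angle sum at N6 moves from about 330° through 350° at the saddle point to about 335°. The ring's puckering amplitude goes from 0.56 Å in the chair to 0.61 Å at the saddle point and to 0.80 Å in the twist-boat.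

Now we turn to the energies.

Gas-phase electronic energy is meant, counted from the starting form, if nothing else is said.

The path crosses a saddle point 10.1 kcal/mol above the start in electronic energy, and we write beside it a barrier of 9.4 kcal/mol in free energy at 298 K, Grimme's treatment of low modes.

The path was followed from one starting conformer.

The step ends 5.8 kcal/mol above its start in electronic energy. The free energy of the step at 298 K comes to 5.5 kcal/mol.

The potential approximates ωB97M-V/def2-TZVPD.

We complete the profile on the board with a barrier of 4.3 kcal/mol in electronic energy for the way back.

The inverted chair lies beyond this step and was not calculated.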